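What has to be known before a barrier for this step means anything? To begin, what the step is. The reactant `C[c:4]1[cH:9][c:10]([CH3:7])[nH:6][cH:3]1` is a five-membered ring holding one nitrogen, N6, which carries the hydrogen H6. Next to N6 on one side stands C10, and C10 bears a methyl group whose carbon is C7 and one of whose hydrogens is H7. On the other side of N6 stands C3, a ring carbon with a hydrogen of its own. C4 carries the second methyl group, which takes no part, and C9 lies between C4 and C10.

The products are `C[C:4]1=[CH:9][C:10](=[CH2:7])[N:6]=[CH:3]1` and `[H][H]`. Reading one drawing against the other gives the list of changes. C7-H7 breaks and N6-H6 breaks, and the new bond H7-H6 forms, which sets a hydrogen molecule free. What remains has to be redrawn around the ring. C7-C10 rises to a double bond, C10-C9 drops to a single bond, C9-C4 rises to a double bond, C4-C3 drops to a single bond, and C3-N6 rises to a double bond. At the saddle point the reacting atoms form a ring of five atoms.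

The geometries come next. The saddle point and the minima on both sides of it were optimised at B3LYP-D3(BJ)/def2-SVP in the gas phase, and every other level is a single point on those geometries. Two questions are open. How high is the barrier at the geometry's own level and at each of the other levels? By how much does the number move between them?

A convention is needed before any energy is read: energies are given in electronic energy at B3LYP-D3(BJ)/def2-SVP in the gas phase, unless something else is named, and a barrier is counted from the minimum at the reactant end of the path.

How high, then, is the climb from the reactant minimum to the saddle point? The calculation gives the four values side by side: on the geometries optimised at B3LYP-D3(BJ)/def2-SVP, the saddle point's and those of the minima on both sides, the barrier in electronic energy above the minimum at the reactant end of the path in the gas phase comes to 95.5 kcal/mol at B3LYP/def2-SVP, 103.4 kcal/mol at M06-2X/def2-TZVP, 102.5 kcal/mol at ωB97M-V/def2-TZVP and 94.2 kcal/mol at B3LYP-D3(BJ)/def2-SVP.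

What does the step cost between its two end points? At the geometry's own level the calculation gives a reaction energy of 47.4 kcal/mol in electronic energy between the minima at the two ends of the path at B3LYP-D3(BJ)/def2-SVP in the gas phase. With the dispersion term left out it gives a reaction energy of 47.0 kcal/mol in electronic energy between the minima at the two ends of the path at B3LYP/def2-SVP//B3LYP-D3(BJ)/def2-SVP in the gas phase. The next functional yields a reaction energy of 48.6 kcal/mol in electronic energy between the minima at the two ends of the path at M06-2X/def2-TZVP//B3LYP-D3(BJ)/def2-SVP in the gas phase. The remaining one yields a reaction energy of 48.0 kcal/mol in electronic energy between the minima at the two ends of the path at ωB97M-V/def2-TZVP//B3LYP-D3(BJ)/def2-SVP in the gas phase.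

Now the shifts of the barrier against the geometry's own level, in the same order. What does the dispersion term do? According to the calculation, at B3LYP-D3(BJ)/def2-SVP, in electronic energy, the D3(BJ) dispersion term lowers the barrier, counted from the minimum at the reactant end of the path, by 1.3 kcal/mol. What does the change of functional and basis set do? For the next level the calculation finds that going from B3LYP-D3(BJ)/def2-SVP to M06-2X/def2-TZVP//B3LYP-D3(BJ)/def2-SVP, in electronic energy in the gas phase, raises the barrier, counted from the minimum at the reactant end of the path, by 9.2 kcal/mol. For the remaining level it finds that going from B3LYP-D3(BJ)/def2-SVP to ωB97M-V/def2-TZVP//B3LYP-D3(BJ)/def2-SVP, in electronic energy in the gas phase, raises the barrier, counted from the minimum at the reactant end of the path, by 8.3 kcal/mol.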